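`CC[C:5]([CH:6]=[CH2:1])=[CH2:2].COC(=O)[CH:8]=[CH2:3]`

Which bonds have to be made, and which have to give way? C1-C3 forms and C2-C8 forms. In the same step C1-C6 drops to a single bond, C5-C2 drops to a single bond, C3-C8 drops to a single bond, and C6-C5 rises to a double bond. The two reactants are the diene `C=CC(=C)CC`, with labels `CC[C:5]([CH:6]=[CH2:1])=[CH2:2]`, and the acrylate `C=CC(=O)OC`, with labels `COC(=O)[CH:8]=[CH2:3]`. C5 carries the ethyl group and C8 carries the ester group. The product `CC[C:5]1=[CH:6][CH2:1][CH2:3][C@H:8](C(=O)OC)[CH2:2]1` is a cyclohexene in which C8 stands between C3 and C2.

What does the saddle point look like? In the optimised structure the reacting atoms form a ring of six atoms, the diene is s-cis and the approach is exo.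

What must be fixed before any energy means something? A convention: the level is B3LYP-D3(BJ)/def2-SVP in the gas phase and the energies are given in electronic energy, unless something else is named; a barrier is counted from the separated molecules. The saddle point and the minima on both sides were optimised at that level, and every other level named below is a single point on those structures.

That leaves open questions. How far does the barrier differ from one level to another? Which way does each change of level go?

Take the nearest relative by name to begin with: set against B3LYP-D3(BJ)/def2-SVP, B3LYP/def2-SVP//B3LYP-D3(BJ)/def2-SVP raises the barrier, counted from the separated molecules, by 9.4 kcal/mol, both in electronic energy in the gas phase. Next comes the second hybrid: set against B3LYP-D3(BJ)/def2-SVP, PBE0-D3(BJ)/def2-SVP//B3LYP-D3(BJ)/def2-SVP lowers the barrier, counted from the separated molecules, by 1.7 kcal/mol, both in electronic energy in the gas phase. The range-separated level is the remaining one: set against B3LYP-D3(BJ)/def2-SVP, ωB97X-D/def2-SVP//B3LYP-D3(BJ)/def2-SVP raises the barrier, counted from the separated molecules, by 4.3 kcal/mol, both in electronic energy in the gas phase.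

And how high is the barrier itself in each case? At the level of the geometry the calculation finds a 10.4 kcal/mol barrier in electronic energy above the separated molecules at B3LYP-D3(BJ)/def2-SVP in the gas phase. The single point taken up next yields a 19.8 kcal/mol barrier in electronic energy above the separated molecules at B3LYP/def2-SVP//B3LYP-D3(BJ)/def2-SVP in the gas phase. The second hybrid comes out with an 8.8 kcal/mol barrier in electronic energy above the separated molecules at PBE0-D3(BJ)/def2-SVP//B3LYP-D3(BJ)/def2-SVP in the gas phase. The range-separated single point has a 14.7 kcal/mol barrier in electronic energy above the separated molecules at ωB97X-D/def2-SVP//B3LYP-D3(BJ)/def2-SVP in the gas phase.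

What is released once both new bonds are closed? The computed answer at the level of the geometry is a -47.0 kcal/mol reaction energy in electronic energy between the separate, relaxed molecules of the two sides at B3LYP-D3(BJ)/def2-SVP in the gas phase. In the same order of levels, the next value is a -40.2 kcal/mol reaction energy in electronic energy between the separate, relaxed molecules of the two sides at B3LYP/def2-SVP//B3LYP-D3(BJ)/def2-SVP in the gas phase. Then there is a -57.5 kcal/mol reaction energy in electronic energy between the separate, relaxed molecules of the two sides at PBE0-D3(BJ)/def2-SVP//B3LYP-D3(BJ)/def2-SVP in the gas phase. The series closes with a -54.7 kcal/mol reaction energy in electronic energy between the separate, relaxed molecules of the two sides at ωB97X-D/def2-SVP//B3LYP-D3(BJ)/def2-SVP in the gas phase. Outside that comparison, ωB97M-V/def2-TZVP, which benchmarks usually find more accurate, gives this step a barrier of 17.5 kcal/mol and a reaction energy of -47.4 kcal/mol on the same geometries.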